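`[Pd+:6]<-1([C@@H:5]([CH2:3]c2ccc(NC(=O)c3c4ccc(Br)cc4[nH]c(c3)=O)cc2)C(=O)OC)<-[P:1](C)(CCC[P:2]1(C)C)C`

Your organic partner is a carbon chain held on palladium: C5 carries a methyl ester and sits on Pd6, and its neighbour C3 carries H3, a second hydrogen and a phenyl ring. Follow that ring to the far end. At the position opposite C3 it holds an amide nitrogen, and the amide carbonyl sits on a pair of fused six-membered rings. One of these is a benzene ring with a bromine; the other holds a ring nitrogen with its hydrogen, next to a ring carbonyl. Here is the step.

`[Pd+:6]<-1([C@@H:5]([CH2:3]c2ccc(NC(=O)c3c4ccc(Br)cc4[nH]c(c3)=O)cc2)C(=O)OC)<-[P:1](C)(CCC[P:2]1(C)C)C>>[PdH+:6]<-1<-2(<-[CH:5](C(OC)=O)=[CH:3]2c2ccc(NC(c3cc(=O)[nH]c4c3ccc(c4)Br)=O)cc2)<-[P:2](C)(CCC[P:1]1(C)C)C`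

In kind, the step is a beta-hydride elimination at cationic palladium. How do you read the drawing? Arrows mark ligand atoms that lend electrons to the metal, and arrows from neighbouring carbons stand for one side-on hold. And where do the figures in this walk come from? A neural network potential named OrbMol v2 provided energies and coordinates. What else sits on the metal? In the starting complex Pd6 bears bis(dimethylphosphino)propane. Count round its chelate ring and you find six members: Pd6, P1, the three bridge carbons and P2. Which atoms move? By the drawing, Pd6-H3 forms, and C3-H3 breaks; C3 joins Pd6 as part of the bound alkene.

Now for what the drawing leaves open. What holds H3 at the start? It is not drawn, but at the start H3 and C3 are already held by Pd6, an agostic contact. Which atoms face each other across the metal? On Pd6, C5 lies opposite P2 at the start and the former H3 opposite P1 at the end; forms with the ligands rearranged were not computed. Which way round does the alkene end? The bound alkene ends with its two groups on opposite sides of the double bond. Is there a charge to keep in mind? The system carries a single positive charge overall, and no counterion was included.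

Now walk the shape. How far has H3 travelled? Before the step C3-H3 is 1.20 Å, at the saddle point 1.73 Å, and Pd6-H3 moves from 1.59 Å at the transition state to 1.57 Å after the step. What does C3 do meanwhile? Pd6-C3 is 2.32 Å before the step and 2.30 Å at the transition state. And the carbon chain itself? C5-C3 runs from 1.49 Å through 1.41 Å at the saddle to 1.37 Å. What about its hold through C5? Before the step Pd6-C5 is 2.07 Å, at the saddle point 2.17 Å, after the step 2.30 Å. And the phosphorus atoms? Pd6-P1 comes to 2.33 Å at the saddle point, against 2.26 Å before the step and 2.36 Å after the step, while Pd6-P2 passes from 2.33 Å through 2.27 Å at the saddle to 2.24 Å.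

Now the energies. OrbMol v2 approximates ωB97M-V/def2-TZVPD; a small network trained at this level on like steps corrected its electronic energies. One caution comes with them: electronic energies hold no zero-point energy, and a hydrogen moves in this step. Barriers count from the starting minimum, as gas-phase electronic energy. Going forward, you climb over a barrier of 5.5 kcal/mol. One initial conformer lies behind the barrier. Where do you land? The step ends 3.8 kcal/mol above its start. How much weight can these energies carry? In one direction, forward or back, the barrier lies near the method's error.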